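`COC(=O)[N-:9][N+:6](C)=[CH2:7].CS[C:4]#[CH:2]>>COC(=O)[N:9]1[N:6](C)[CH2:7][CH:2]=[C:4]1SC`

`COC(=O)[N-:9][N+:6](C)=[CH2:7].C[C:4]#[CH:2]>>COC(=O)[N:9]1[N:6](C)[CH2:7][CH:2]=[C:4]1C`

One class holds both reactions shown: taken from left to right as drawn, either one is a 1,3-dipolar cycloaddition of an azomethine imine to an alkyne. Both reactions share one left-hand partner, the azomethine imine. In it, N6 bears a methyl group and a positive formal charge and is double-bonded to the methylene carbon C7, while N9, bonded to N6, bears a negative formal charge and a methoxycarbonyl group. The second molecule on the left-hand side is a terminal alkyne with the triple bond C2-C4, and C2 carries the hydrogen. Each right-hand side is a single molecule with a five-membered ring made up of N9, N6, C7, C2 and C4. Two bonds form in each reaction: C7-C2 and N9-C4. C7-N6 drops to a single bond, C2-C4 drops to a double bond, and the two formal charges are gone. No bond is lost outright. The one group changed between the members sits on C4, an atom whose bonds change: a methylthio group, attached through sulfur, in the methylthio member and a methyl group in the methyl member. On the left-hand side C4 is an alkyne carbon; on the right-hand side it is the ring carbon between N9 and C2.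

What is compared throughout is the electronic reaction energy in the gas phase; the four numbers rest on the structures optimised at B3LYP-D3(BJ)/def2-SVP; a reaction energy is, for both members, the difference between the separate, relaxed molecules of the two sides, left-hand side subtracted from right-hand side; which member has the lower, that is the more negative, reaction energy is said only for differences above 1.0 kcal/mol. For the reaction energy at B3LYP/def2-SVP the calculation returns -58.6 kcal/mol for the methylthio member and -60.9 kcal/mol for the methyl member: the methyl member is lower in reaction energy by 2.3 kcal/mol. Taken at B3LYP-D3(BJ)/def2-SVP, the reaction energy is -67.0 kcal/mol in the methylthio member's case and -67.7 kcal/mol in the methyl member's; the two differ by 0.7 kcal/mol: too close to call. The difference, the methyl member's reaction energy less the methylthio member's, is itself a reaction energy: that of a formal exchange, the methyl member's reaction run forwards and the methylthio member's run backwards. The shifts from B3LYP/def2-SVP to B3LYP-D3(BJ)/def2-SVP are -8.4 kcal/mol (the methylthio member) and -6.8 kcal/mol (the methyl member); the difference reads -2.3 kcal/mol at B3LYP/def2-SVP and -0.7 kcal/mol at B3LYP-D3(BJ)/def2-SVP and so changes by 1.6 kcal/mol. The count for this class covers 263 pairs built from 257 reactions: 0.6 kcal/mol is the median size of a difference's change, 7.6 kcal/mol that of a reaction energy's shift; in eight pairs out of ten the change is 0.9 kcal/mol or less; a lower member is named at B3LYP/def2-SVP in 214 pairs; at B3LYP-D3(BJ)/def2-SVP that member stays lower in 193, gives way in none, and the call is too close in 21; this pair is one of the pairs counted for the class. If a further pair from the class is to be judged, estimate the difference at B3LYP-D3(BJ)/def2-SVP by the one at B3LYP/def2-SVP; eight times out of ten the two lie within 0.9 kcal/mol; in 193 of the 214 ranked pairs the lower member stays the same; a difference changes by 0.6 kcal/mol in the median, a reaction energy on its own shifts by 7.6 kcal/mol: at least twice as much; the 0.9 kcal/mol reflects how the differences scatter, not how accurate either level is. In this pair the difference changes by 1.6 kcal/mol, outside the rule's 0.9 kcal/mol; and a ranking is possible at B3LYP/def2-SVP (the methyl member lower) but not at B3LYP-D3(BJ)/def2-SVP.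

How often such an estimate holds was counted on some computed cases of the class; for further cases it may hold less often.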